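I start with what is drawn. The diene `Br[C:2]([CH:6]=[CH2:9])=[CH2:8]` carries a bromine on C2, an inner carbon; its ends are C8 and C9. The partner `C[C:3]1=[CH:4]CCC1=O` is a five-membered ring with a ketone next to C3. C3 also bears a methyl group, and C4 bears one hydrogen. C9-C4 forms and C8-C3 forms. C6-C2 rises to a double bond. C9-C6, C2-C8 and C4-C3 each drop to a single bond. The product is `C[C@@]12CC(Br)=CC[C@@H]1CCC2=O`. The reacting atoms make a ring of six at the saddle point, and the approach is endo.

Before any number, the estimate from structure alone. The forecaster reasoned that the conjugated ketone activates the C4-C3 double bond. It thought that the bromine should shift the barrier neither strongly up nor strongly down. The forecaster judged that making a quaternary carbon at C3 should raise the barrier and reduce the energy released. The forecaster expected a strongly negative reaction energy from trading two pi bonds for two sigma bonds, and it thought that loss of the enone conjugation should trim it.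

Now I need a convention: energies are given in electronic energy at ωB97M-V/def2-TZVP//B3LYP-D3(BJ)/def2-SVP in the gas phase, unless something else is named, and a barrier is counted from the separated molecules. For the climb I get a barrier in electronic energy above the separated molecules at ωB97M-V/def2-TZVP//B3LYP-D3(BJ)/def2-SVP in the gas phase that comes to 21.2 kcal/mol. On that height, the blind forecast of 27.0 kcal/mol for the barrier in electronic energy above the separated molecules at ωB97M-V/def2-TZVP//B3LYP-D3(BJ)/def2-SVP in the gas phase lies 5.8 kcal/mol over the calculated value. The step ends with a -41.3 kcal/mol reaction energy in electronic energy between the separate, relaxed molecules of the two sides at ωB97M-V/def2-TZVP//B3LYP-D3(BJ)/def2-SVP in the gas phase. The blind forecast of -38.0 kcal/mol for the reaction energy in electronic energy between the separate, relaxed molecules of the two sides at ωB97M-V/def2-TZVP//B3LYP-D3(BJ)/def2-SVP in the gas phase lies 3.3 kcal/mol over the calculated value.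

Next I change the kind of energy and keep the zero. With zero-point energy the calculation has a barrier in electronic energy with zero-point energy above the separated molecules at ωB97M-V/def2-TZVP//B3LYP-D3(BJ)/def2-SVP in the gas phase that comes to 23.1 kcal/mol. As enthalpy I read a barrier in enthalpy above the separated molecules at ωB97M-V/def2-TZVP//B3LYP-D3(BJ)/def2-SVP in the gas phase that comes to 22.2 kcal/mol. The free energy of activation is the free energy of the saddle point minus that of the chosen starting point, thermal and entropic terms included. The harmonic version is a barrier in free energy (harmonic, 1 atm) above the separated molecules at ωB97M-V/def2-TZVP//B3LYP-D3(BJ)/def2-SVP in the gas phase that comes to 37.2 kcal/mol. I treat the low modes after Grimme and switch the standard state, and I arrive at a barrier in free energy (low modes after Grimme, 1 M) above the separated molecules at ωB97M-V/def2-TZVP//B3LYP-D3(BJ)/def2-SVP in the gas phase that comes to 35.7 kcal/mol.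

Last, I move the zero. The two partners form a complex, and from it the same saddle point shows a barrier in electronic energy above the complex of the two partners at ωB97M-V/def2-TZVP//B3LYP-D3(BJ)/def2-SVP in the gas phase that comes to 25.0 kcal/mol. In free energy from that complex I find a barrier in free energy (low modes after Grimme, 1 M) above the complex of the two partners at ωB97M-V/def2-TZVP//B3LYP-D3(BJ)/def2-SVP in the gas phase that comes to 28.3 kcal/mol.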